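How far apart do the two reaction energies of this step lie, and how do I estimate that gap for a further step?

Let us start from the drawing: `Clc1ccccc1[C:8]#[N+:1][S-:6].C[C:7]#[C:2]Br>>C[c:7]1[s:6][n:1][c:8](-c2ccccc2Cl)[c:2]1Br`. As drawn, from left to right, this step is a 1,3-dipolar cycloaddition of a nitrile sulfide to an alkyne.

Look at what sits on the reacting atoms. In the first molecule, `[S-:6][N+:1]#[C:8]c1ccccc1Cl`, C8 carries a phenyl ring with a chlorine atom on the ring carbon next to the point of attachment. C8 is triply bonded to N1, which bears the formal positive charge, and S6, bonded to N1, bears the formal negative charge. The second molecule, `C[C:7]#[C:2]Br`, is a small alkyne: its triple bond joins C7, which carries a methyl group, to C2, which carries a bromine atom.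

The product, `C[c:7]1[s:6][n:1][c:8](-c2ccccc2Cl)[c:2]1Br`, is one neutral molecule with a five-membered ring made of S6, N1, C8, C2 and C7. Two bonds are new on the product side: C8-C2 links the carbon bearing the phenyl ring to the carbon bearing bromine, and S6-C7 links sulfur to the carbon bearing the methyl group. Both triple bonds are gone: C8-N1 and C2-C7 each appear in the product as a bond of the ring. The formal charges on N1 and S6 are gone as well.

Throughout this class two molecules become one; each reaction energy is the difference between the separate, relaxed molecules of the two sides: what the product side has, less what the reactant side has; everything here is at B3LYP-D3(BJ)/def2-SVP in the gas phase, the geometries and harmonic frequencies too; free energies are for ideal gases at 298.15 K, each species at 1 atm. For this step the calculation gives a reaction energy of -80.8 kcal/mol in electronic energy and of -64.5 kcal/mol in free energy: its correction is +16.3 kcal/mol. The entropy term alone comes to +14.0 kcal/mol: the product is one molecule where two moved and turned freely, and that motion is now vibration; the rest of the correction, +2.3 kcal/mol, is zero-point energy and thermal enthalpy. Over 22,021 computed steps of every class in which two molecules become one (up to 28 non-hydrogen atoms), the corrections have their median at +18.1 kcal/mol; +16.1 kcal/mol to +19.7 kcal/mol holds four in five; without a class to go by, the estimate is the electronic reaction energy plus 18.1 kcal/mol, give or take 2.0 kcal/mol. That count is mostly of cycloadditions, though, and a whole class of any kind can lie outside its margin, often at about 15 kcal/mol. In this class by itself 396 steps are counted: a median correction of +17.4 kcal/mol, with four in five from +15.9 kcal/mol to +19.4 kcal/mol; this step's own correction lies inside that range. To estimate the reaction energy in free energy of a further step of this class, add 17.4 kcal/mol to its electronic reaction energy and allow 2.0 kcal/mol (how far that range reaches from its median); neither margin says how accurate a reaction energy is at this level: each measures the spread of the correction. On this step, by the count of molecules alone, -80.8 kcal/mol plus 18.1 kcal/mol gives -62.7 kcal/mol, 1.8 kcal/mol from the computed -64.5 kcal/mol: inside the count's margin of 2.0 kcal/mol. The class's rule on this step: -80.8 kcal/mol plus 17.4 kcal/mol gives -63.4 kcal/mol, 1.1 kcal/mol from the computed -64.5 kcal/mol, inside the class's margin of 2.0 kcal/mol; of the two the class's rule lands nearer. On the same geometries the more reliable ωB97M-V/def2-TZVP gives this step an electronic reaction energy of -89.5 kcal/mol.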